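Start with what is drawn. The reactant `Fc1ccc([C:6]([S:1][CH2:2][CH:3]=[CH2:4])=[CH2:8])cc1` is a sulfide with two unsaturated arms on S1. One arm is an allyl group: the methylene C2 sits on sulfur, then comes C3, then the terminal methylene C4. The other arm is a vinyl group: C6 is bonded to S1, carries the fluorophenyl ring, and is double-bonded to the terminal methylene C8. The fluorine stands at the opposite end of the ring from C6. Neither C4 nor C8 carries anything but hydrogen.

The product `Fc1ccc([C:6](=[S:1])[CH2:8][CH2:4][CH:3]=[CH2:2])cc1` tells which bonds must change. C8-C4 forms and S1-C2 breaks. C6-S1 rises to a double bond, and so does C2-C3. C8-C6 drops to a single bond, and so does C3-C4. The six atoms S1, C2, C3, C4, C8 and C6 make up the ring at the transition state. The fork lies in the shape of that ring alone: one path goes by the name boat, the other by the name chair, and both lead from the same sulfide to the same thioketone.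

What would one expect from the structures alone? The forecaster pictured the chair as a staggered arrangement with the two three-atom fragments kept apart. It reasoned that the boat would stack the fragments over one another and would eclipse the terminal methylene groups. The forecaster expected that the chair path would have the lower barrier. On the size of the gap, the forecaster argued that the long bonds to sulfur should make the ring flexible and should soften the preference. It thought that the unsubstituted ends C4 and C8 would take away a further penalty for the boat. The aryl group on C6 was expected to tell the two shapes apart only slightly.

A word on the energies: what follows is electronic energy at ωB97M-V/def2-TZVP on geometries from B3LYP-D3(BJ)/def2-SVP in the gas phase wherever nothing else is named, with each barrier counted from the reactant at its lowest located minimum. On the two barriers, the blind forecast that the chair path would have the lower barrier holds: the barrier in electronic energy above the reactant at its lowest located minimum at ωB97M-V/def2-TZVP//B3LYP-D3(BJ)/def2-SVP in the gas phase on the boat path, 31.7 kcal/mol, is higher than that on the chair path, 25.8 kcal/mol. The blind forecast of 4.0 kcal/mol for the gap by which the chair path would lie below the other, both barriers taken in electronic energy above the reactant at its lowest located minimum at ωB97M-V/def2-TZVP//B3LYP-D3(BJ)/def2-SVP in the gas phase, came out 1.9 kcal/mol too small, which counts as a hit.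

Now each saddle point in turn, with one definition beforehand: by bond order is meant the Wiberg bond order in the IAO basis, at B3LYP-D3(BJ)/def2-SVP. Take the boat. There C8-C4 has covered 40% of the way to its product bond order at the boat transition state, and S1-C2 has covered 57% of the way to its product bond order. The optimised structure has a synchronicity of 0.83 at the boat transition state.

Turn to the chair. Here C8-C4 has covered 45% of the way to its product bond order at the chair transition state, and S1-C2 has covered 48% of the way to its product bond order. For this pair of bonds the calculation finds that S1-C2 and C8-C4 are about equally far along at the chair transition state.

The two shapes can be set side by side, one question at a time. How far has the sulfur let go of the allyl carbon? The share of its change in bond order that S1-C2 has made at the boat transition state, 57%, is larger than that at the chair transition state, 48%. How evenly do the bond changes run? The synchronicity at the chair transition state, 0.97, is larger than that at the boat transition state, 0.83. How far along is the whole event? The mean share of their change in bond order that the two forming and breaking bonds have made at the chair transition state, 47%, and that at the boat transition state, 49%, are about the same, and the transition state is central in both paths.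

What about the energy of the finished rearrangement? Both paths share their end points, and the reaction energy in electronic energy between the separate, relaxed molecules of the two sides at ωB97M-V/def2-TZVP//B3LYP-D3(BJ)/def2-SVP in the gas phase on the chair path, -2.8 kcal/mol, and that on the boat path, -2.8 kcal/mol, are about the same.

The method that gave the geometries has energies of its own: the barrier in electronic energy above the reactant at its lowest located minimum at B3LYP-D3(BJ)/def2-SVP in the gas phase on the chair path, 19.0 kcal/mol, is lower than that on the boat path, 23.7 kcal/mol.

That leaves the comparison of the two barriers from the common starting point. In the calculation the barrier in electronic energy above the reactant at its lowest located minimum at ωB97M-V/def2-TZVP//B3LYP-D3(BJ)/def2-SVP in the gas phase of the boat path lies 5.9 kcal/mol above that of the chair path, and the chair path is favoured over the boat path, of the paths computed.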